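The question: how does the step `Cc1ccc(C[C:1]#[CH:6])cc1.C[B:2](Cl)[Cl:8]>>Cc1ccc(C/[C:1](=[CH:6]/[Cl:8])[B:2](C)Cl)cc1` run, bond by bond, and where does it end?

As drawn, C1 is the inner carbon of a terminal triple bond: it carries a methylene group that links it to a benzene ring with a methyl group at the para position, whereas C6 at the outer end carries a single hydrogen. B2 carries a methyl group and two chlorine atoms, and Cl8 is one of these. Partner A is `[CH:6]#[C:1]Cc1ccc(C)cc1`, which bears C1 and C6, and partner B is `C[B:2](Cl)[Cl:8]`, which bears B2 and Cl8. The step drawn here, read from left to right, is a haloboration of an alkyne, boron and the halogen adding to one side over four centres.

Across the arrow, two bonds form, C1-B2 and C6-Cl8, while B2-Cl8 breaks and C1-C6 drops to a double bond. Boron thus ends on the carbon with the methylene group, and the chlorine on the carbon with the hydrogen. By bond order is meant the Wiberg bond order in the IAO basis, by charge the IAO charge. Three questions are open: does anything stand between the two ends of the path, how far has each bond come at the saddle point, and which partner gives electrons?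

As for the course of the reaction, the path runs in one stage, through a saddle point with a single imaginary frequency of 272i cm-1. The optimised structure there has lengths of 1.72 Å for C1-B2 and 2.42 Å for C6-Cl8 and 1.97 Å for B2-Cl8 at the transition state. For comparison, the bond that breaks starts out with a B2-Cl8 distance of 1.77 Å at the reactant end of the path, and the two new bonds end up with a C1-B2 distance of 1.57 Å at the product end of the path and a C6-Cl8 distance of 1.75 Å.

Turning to the bonds one by one, C1-B2 has made 64% of its change in bond order at the transition state, while C6-Cl8 has made 25% of its change in bond order. For the bond that breaks, B2-Cl8 has made 36% of its change in bond order. Along the path C6-Cl8 lags behind C1-B2, and along the path C6-Cl8 and B2-Cl8 change together. The three forming and breaking bonds have made 41% of their change in bond order on average at the transition state, and this is a central transition state.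

Now the electrons: which way do they flow? Unless the sentence names something else, read every energy as electronic energy at B3LYP-D3(BJ)/def2-SVP in the gas phase and every barrier as measured from the complex of the two partners. The frontier orbitals of the separate partners offer two pairings, and the gap from the HOMO of partner B to the LUMO of partner A, 8.1 eV, is larger than the gap from the HOMO of partner A to the LUMO of partner B, 5.4 eV. At the saddle point, partner A has given up 0.30 e of charge at the transition state, and partner B has taken up 0.30 e of charge at the transition state. On the carbon that receives the chlorine, the calculation has C6 with a charge of -0.24 e at the reactant end of the path and C6 with a charge of 0.00 e at the transition state. The chlorine that moves appears as Cl8 with a charge of -0.08 e at the reactant end of the path and Cl8 with a charge of -0.19 e at the transition state.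

What remains is the height of the climb and the end of the step. The calculation gives a barrier that comes to 22.5 kcal/mol in electronic energy above the complex of the two partners at B3LYP-D3(BJ)/def2-SVP in the gas phase. The step ends with a reaction energy that comes to -10.6 kcal/mol in electronic energy between the minima at the two ends of the path at B3LYP-D3(BJ)/def2-SVP in the gas phase.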